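At the reactant end of the path every bond is still as drawn on the left of this reaction: `O=[c:6]1[o:9][c:3](-c2cccc(C3CC3)c2)[n:8][s:2]1>>O=[C:6]=[O:9].c1cc(C2CC2)cc([C:3]#[N+:8][S-:2])c1`. As drawn, from left to right, this step is a loss of carbon dioxide from a 1,3,4-oxathiazol-2-one to a nitrile sulfide.

The reactant, `O=[c:6]1[o:9][c:3](-c2cccc(C3CC3)c2)[n:8][s:2]1`, is one molecule built from a heterocycle and a substituted benzene ring. The heterocycle is five-membered and holds two carbons, one oxygen, one nitrogen and one sulfur. Going round it from the carbonyl carbon, C6 carries the exocyclic oxygen and is bonded to both O9 and S2. O9 links C6 to C3. C3 is joined to N8 by the ring's carbon-nitrogen double bond, and S2 links N8 back to C6.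

Now the groups at these atoms. C3 is the one ring atom with a carbon substituent: a phenyl ring bonded directly to it. That phenyl ring carries a cyclopropyl group in the meta position relative to C3, so the cyclopropyl group sits on the aryl group and on no reacting atom. C6 bears its exocyclic oxygen and nothing else outside the ring. O9, N8 and S2 carry no substituent at all, and none of the five ring atoms carries a hydrogen.

Two bonds must break, both of them in the ring: C3-O9 breaks and S2-C6 breaks. No new bond forms between atoms that were apart in the reactant. Cutting these two ring bonds divides the five ring atoms into two sets. C6 and O9, with the exocyclic oxygen, leave as `O=[C:6]=[O:9]`, and C6-O9 rises to a double bond. C3, N8 and S2 stay joined in a chain and remain attached to the aryl group, giving `[S-:2][N+:8]#[C:3]c1cccc(C2CC2)c1`. In that product C3-N8 is drawn as a triple bond, N8 bears a formal positive charge, and S2 is a terminal atom with a formal negative charge. One molecule thus becomes two, and the cyclopropyl group comes through with its bonds as drawn in the reactant.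

A bond's progress is the share made of its change in Wiberg bond order from end to end of the path; the energies, electronic, in the gas phase, at B3LYP-D3(BJ)/def2-SVP, count from the minimum at the reactant end of the path. This step's barrier is 33.3 kcal/mol and its reaction energy +8.1 kcal/mol. The saddle point in numbers: C3-O9 2.06 Å (bond order 0.27) and S2-C6 2.18 Å (bond order 0.53). At the saddle point the two breaking bonds have come 61% of their way on the mean; its class, 44 steps computed alike, has a median of 62%, with eight of ten from 61% to 63%: this step lies at the lower edge of that span. Cut in two at their median reaction energy, +8.6 kcal/mol, these steps part so: the less uphill half has its saddle points at a median of 62%, the other half at 62%: in this class the two halves do not part clearly; this step is of the less uphill half. Three classes computed alike, in the order of their median reaction energies, each with that median and with the median of how far the bonds have come at its saddle points: a retro-Diels-Alder loss of dinitrogen from a 3,6-dihydropyridazine to a diene, 274 steps: -31.5 kcal/mol, 38%; a [3,3]-sigmatropic rearrangement of an allylic cyanate or thiocyanate to an isocyanate or isothiocyanate, 162 steps: -29.8 kcal/mol, 38%; this step's class, 44 steps: +8.6 kcal/mol, 62%. Over the steps of this step's class the bond in C3-O9's place is the further along at the saddle point in 100 of every 100, the one in S2-C6's place in 0; in 0 the two are level or no call can be made; in this step C3-O9 is the further along. This step's barrier is better taken from ωB97M-V/def2-TZVP, which on the same geometries gives 40.7 kcal/mol. ωB97M-V/def2-TZVP also gives this step a reaction energy of +16.9 kcal/mol, though it may overshoot there. At ωB97M-V/def2-TZVP the median reaction energy for this step's class would be about +18 kcal/mol in place of +8.6 kcal/mol.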